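`[CH2:7]=[N+:1]=[N-:3].c1coc(C[C:2]#[CH:5])n1`

As drawn, the diazo carbon C7 of `C=[N+]=[N-]` carries two hydrogens, and the alkyne `[CH:5]#[C:2]Cc1ncco1` has a hydrogen on its terminal carbon C5 and, on its internal carbon C2, a methylene group that leads to an oxazole ring. The reaction is `[CH2:7]=[N+:1]=[N-:3].c1coc(C[C:2]#[CH:5])n1>>c1coc(C[C:2]2=[CH:5][N:3]=[N:1][CH2:7]2)n1`. Two bonds form, C7-C2 and N3-C5, and a ring of five atoms closes through C7, N1, N3, C5 and C2. C7-N1 drops to a single bond, and C2-C5, drawn triple in the alkyne, stands as a double bond in the ring. In the second member, `C[CH:7]=[N+:1]=[N-:3]`, a methyl group replaces one hydrogen on C7. The change sits directly on a reacting atom: C7 is one end of the new bond C7-C2. The alkyne is the same in both members.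

From the structures, a methyl group on C7 would be expected to act as a weak donor and lift the dipole's highest occupied orbital, which should make the methyl member slightly more reactive. The forecaster reasoned that C7 would have to bond to the internal carbon C2, whose substituent would press against the methyl group. The forecaster argued that pyramidalising a substituted C7 would cost more. The forecaster judged that this penalty would outweigh the donor benefit. The forecaster concluded that the hydrogen member would have the lower barrier and that a gap would separate the two members in that direction.

Unless something else is named, an energy here is an electronic energy at ωB97M-V/def2-TZVP on geometries from B3LYP-D3(BJ)/def2-SVP in the gas phase and a barrier is counted from the separated molecules. On the ordering of the two barriers, the blind forecast that the hydrogen member would have the lower barrier does not hold: the barrier in electronic energy above the separated molecules at ωB97M-V/def2-TZVP//B3LYP-D3(BJ)/def2-SVP in the gas phase for the methyl member, 12.6 kcal/mol, is lower than that for the hydrogen member, 16.0 kcal/mol. The blind forecast of 1.5 kcal/mol for the gap by which the hydrogen member would lie below the other, both barriers taken in electronic energy above the separated molecules at ωB97M-V/def2-TZVP//B3LYP-D3(BJ)/def2-SVP in the gas phase, came out 4.9 kcal/mol too large. In the calculation, the barrier in electronic energy above the separated molecules at ωB97M-V/def2-TZVP//B3LYP-D3(BJ)/def2-SVP in the gas phase of the methyl member lies 3.4 kcal/mol below that of the hydrogen member.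

The bond orders are of Wiberg's kind, in the IAO basis, at B3LYP-D3(BJ)/def2-SVP. The group stands on C7. The bonds to ask about are C7-C2, and then N3-C5. For these two bonds and their balance, the two members are about the same in the mean share of their change in bond order that the two forming bonds have made, the share of its change in bond order that C7-C2 has made, the share of its change in bond order that N3-C5 has made and the synchronicity, all at the transition state. The transition state is early in both members. The step ends at the ring as drawn, and the reaction energy in electronic energy between the separate, relaxed molecules of the two sides at ωB97M-V/def2-TZVP//B3LYP-D3(BJ)/def2-SVP in the gas phase for the methyl member, -60.4 kcal/mol, is lower than that for the hydrogen member, -57.9 kcal/mol. One further pair of barriers closes the comparison: the barrier in electronic energy above the separated molecules at B3LYP-D3(BJ)/def2-SVP in the gas phase for the methyl member, 8.7 kcal/mol, is lower than that for the hydrogen member, 11.9 kcal/mol.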